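How high is the climb from two open-chain molecules to a single ring? The step as drawn: `[CH2:6]=[NH+:9][CH2-:4].COC[N:3]=[CH2:5]>>COC[N:3]1[CH2:4][NH:9][CH2:6][CH2:5]1`

The step drawn here, read from left to right, is a 1,3-dipolar cycloaddition of an azomethine ylide to an imine.

Partner A is `[CH2:6]=[NH+:9][CH2-:4]`, which bears C4, C6 and N9, and partner B is `[CH2:5]=[N:3]COC`, which bears N3 and C5.

Which bonds have to change? Two bonds form, C6-C5 and C4-N3, and they close a ring of N3, C4, N9, C6 and C5, five atoms as drawn. C6-N9 drops to a single bond and C5-N3 drops to a single bond. A methoxymethyl group sits on N3, while C4, C5 and C6 are methylene ends. N9 bears a hydrogen and the formal positive charge, C4 the formal negative charge.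

Does the path stop anywhere on the way? The path runs in one stage.

How long are the two new bonds at the saddle point? The optimised structure has 2.26 Å for C6-C5 and 2.57 Å for C4-N3 at the transition state.

How far have they come in electronic terms? By bond order is meant the Wiberg bond order in the IAO basis, by charge the IAO charge, at B3LYP-D3(BJ)/def2-SVP. In the calculation, the bond order of C4-N3 at the transition state, 0.20, is smaller than that of C6-C5, 0.34, and on average the two forming bonds stand at 21% of their change in bond order at the transition state.

What remains of the bonds being given up? The same structure has C6-N9 with a bond order of 1.25, C5-N3 with a bond order of 1.65 and N9-C4 with a bond order of 1.45.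

Where between the two ends of the path does this point lie? This is an early transition state.

Which partner gives electrons? Unless the sentence names something else, read every energy as electronic energy at ωB97X-D/def2-SVP on geometries from B3LYP-D3(BJ)/def2-SVP in the gas phase and every barrier as measured from the complex of the two partners. This step's numbers are for its exo transition state, which lies above the endo one. For the frontier orbitals, the gap from the HOMO of partner A to the LUMO of partner B at B3LYP-D3(BJ)/def2-SVP, 3.7 eV, is smaller than the gap from the HOMO of partner B to the LUMO of partner A at B3LYP-D3(BJ)/def2-SVP, 7.0 eV. On partner A, C4 shows -0.32 e on C4 at the reactant end of the path and -0.23 e on C4 at the transition state. On partner B, N3 shows -0.30 e on N3 at the reactant end of the path and -0.36 e on N3 at the transition state.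

What does it cost to bend each partner into shape? The electronic distortion energy of partner A at B3LYP-D3(BJ)/def2-SVP in the gas phase, 5.8 kcal/mol, and that of partner B, 5.7 kcal/mol, are about the same.

What do the bent partners get back from each other? They meet with an electronic interaction energy of -16.5 kcal/mol between the two distorted partners at the transition state at B3LYP-D3(BJ)/def2-SVP in the gas phase.

How high is the climb, then? Counted across several methods, on the geometries optimised at B3LYP-D3(BJ)/def2-SVP, the saddle point's and those of the minima on both sides, the barrier in electronic energy above the complex of the two partners in the gas phase comes to 1.5 kcal/mol at B3LYP-D3(BJ)/def2-SVP, 1.5 kcal/mol at B3LYP/6-31G(d), 0.1 kcal/mol at M06-2X/6-31G(d), 3.0 kcal/mol at ωB97X-D/def2-TZVP and 2.0 kcal/mol at ωB97X-D/def2-SVP.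

Where does the step end? The ring closes with a reaction energy of -65.1 kcal/mol at ωB97X-D/def2-SVP//B3LYP-D3(BJ)/def2-SVP in the gas phase, in electronic energy, between the minima at the two ends of the path.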